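Groups on the reacting atoms, read straight off the drawing `C[C:6]#[N+:8][CH2-:3].CC(C)(C)[C:1]#[C:4]C>>CC(C)(C)[C:1]1=[C:4](C)[C:6](C)=[N:8][CH2:3]1`: C1 carries a tert-butyl group, C4 a methyl group and C6 a methyl group, while C3 carries two hydrogens and no carbon group. The left partner is a three-atom chain: C6 is triple-bonded to N8, N8 bears the positive charge, and C3, the methylene end, bears the negative charge. The right partner is an internal alkyne, with C1 and C4 as the two carbons of its triple bond. Note to self: the two ends of the chain attach to the two alkyne carbons. C6-C4 forms as a new bond at one end and C3-C1 forms as a new bond at the other, and in the same step C4-C1 drops to a double bond. No bond breaks in the drawing. The product holds one new five-membered ring. Inside it, N8 is double-bonded to C6 and has lost its positive charge, and C3 is a neutral methylene with its new bond to C1.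

We have computed 30 reactions of this reaction's class ourselves and counted them into a card (a summary in numbers, counted over reactions of one class); as drawn, each of them is a 1,3-dipolar cycloaddition of a nitrile ylide to an alkyne; these reactions all pair a nitrile ylide with a disubstituted alkyne. Energies are electronic energies at ωB97M-V/def2-TZVP//B3LYP-D3(BJ)/def2-SVP in the gas phase; a barrier counts from the complex of the two partners. Half of the card's barriers lie under 13.1 kcal/mol, half over it; the middle eight tenths reach from 10.8 kcal/mol to 16.2 kcal/mol. With each member left out in turn, the median of the others misses its barrier by 1.7 kcal/mol on the mean and comes within two kcal/mol for 70% of them. For this reaction, left out of the count, the card says 13.1 kcal/mol. The barrier that the calculation finds for this reaction is 17.1 kcal/mol. This barrier lies over the upper end of the span in which eight of ten of the card's barriers lie. By 4.0 kcal/mol the estimate is too low: a miss larger than the card's mean error, 1.7 kcal/mol. At the saddle point, C6-C4 spans 2.33 Å to 2.51 Å over the card's middle eight tenths, is estimated at 2.45 Å and calculated at 2.42 Å; C3-C1 spans 2.42 Å to 2.63 Å over the card's middle eight tenths, is estimated at 2.49 Å and calculated at 2.62 Å. C3-C1 is the longer of the two forming bonds in the card's estimate and in the calculation alike.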